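A synthetic chemist reads the drawing first, so start with `[CH2:9]=[CH:8][O:6][CH2:5]/[CH:2]=[CH:7]/c1ccc(C(=O)OC)cc1` as drawn. C7 is the alkene carbon that carries the benzene ring, and that ring has a methyl ester at the position opposite. C2 is its alkene partner, with one hydrogen besides, and the double bond C7-C2 is trans as drawn. C2 is joined to C5, a methylene group bonded to O6. O6 carries the vinyl group, with C8 on the oxygen and C9 as the bare methylene end. The ester is attached to none of these six atoms. C7 and C9 are the two ends of the chain, so a new bond between them closes a ring of six atoms.

This is a Claisen rearrangement, and written for the boat path the change is `COC(=O)c1ccc(/[CH:7]=[CH:2]/[CH2:5][O:6][CH:8]=[CH2:9])cc1>>COC(=O)c1ccc([C@@H:7]([CH2:9][CH:8]=[O:6])[CH:2]=[CH2:5])cc1`. C9-C7 forms and O6-C5 breaks. C8-O6 rises to a double bond, C5-C2 rises to a double bond, C9-C8 drops to a single bond and C7-C2 drops to a single bond. The list of bonds is the same on both paths. What separates the paths is the shape of the ring at the transition state, chair on one and boat on the other. C7 becomes a stereocentre, and the two products are drawn as mirror images: `C=C[C@@H](CC=O)c1ccc(C(=O)OC)cc1` for the chair and `C=C[C@H](CC=O)c1ccc(C(=O)OC)cc1` for the boat. The hand drawn is arbitrary, since the reactant is achiral and each path gives both enantiomers equally.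

From the structures alone, the forecaster reasoned that the trans double bond would place the aryl group in a pseudo-equatorial position in the chair. The forecaster expected that the boat would push the same group toward the vinyl ether end. It expected that eclipsing of the two partial double bonds would raise the energy of the boat. The forecaster argued that the remote ester would tune both shapes equally. The forecaster judged that nothing here would stabilise the boat. The forecaster expected that the chair path would have the lower barrier, and it guessed a figure for the gap between the two.

Barriers are counted from the reactant at its lowest located minimum; unless something else is named they are given in electronic energy, in the gas phase, at ωB97M-V/def2-TZVP//B3LYP-D3(BJ)/def2-SVP. As for the two shapes, the blind forecast that the chair path would have the lower barrier holds: the barrier in electronic energy above the reactant at its lowest located minimum at ωB97M-V/def2-TZVP//B3LYP-D3(BJ)/def2-SVP in the gas phase on the chair path, 33.7 kcal/mol, is lower than that on the boat path, 38.1 kcal/mol. The blind forecast of 4.0 kcal/mol for the gap by which the chair path would lie below the other, both barriers taken in electronic energy above the reactant at its lowest located minimum at ωB97M-V/def2-TZVP//B3LYP-D3(BJ)/def2-SVP in the gas phase, came out 0.4 kcal/mol too small, which counts as a hit. The chair path is favoured over the boat path, of the paths computed, and the barrier in electronic energy above the reactant at its lowest located minimum at ωB97M-V/def2-TZVP//B3LYP-D3(BJ)/def2-SVP in the gas phase of the boat path lies 4.4 kcal/mol above that of the chair path. There is a second reading of the two barriers: the barrier in electronic energy above the reactant at its lowest located minimum at B3LYP-D3(BJ)/def2-SVP in the gas phase on the chair path, 28.5 kcal/mol, is lower than that on the boat path, 31.6 kcal/mol. The two aldehydes as drawn differ only in the hand at C7. The reaction energy in electronic energy between the separate, relaxed molecules of the two sides at ωB97M-V/def2-TZVP//B3LYP-D3(BJ)/def2-SVP in the gas phase on the chair path, -14.2 kcal/mol, and that on the boat path, -14.2 kcal/mol, are about the same.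

Now to the transition states themselves. In the calculation the chair saddle point shows 2.38 Å for C9-C7 and 1.99 Å for O6-C5 at the chair transition state. Turning to the boat, its saddle point shows 2.47 Å for C9-C7 and 2.05 Å for O6-C5 at the boat transition state. On the bond being made, C9-C7 at the chair transition state, 2.38 Å, is shorter than that bond at the boat transition state, 2.47 Å. On the bond being broken, O6-C5 at the boat transition state, 2.05 Å, is longer than that bond at the chair transition state, 1.99 Å.

The bond orders are of Wiberg's kind, in the IAO basis, at B3LYP-D3(BJ)/def2-SVP. On the chair path, C9-C7 has made 30% of its change in bond order at the chair transition state, and O6-C5 has made 60% of its change in bond order. At the chair transition state, C9-C7 is less advanced than O6-C5. On the boat path, C9-C7 has made 27% of its change in bond order at the boat transition state, and O6-C5 has made 65% of its change in bond order. At the boat transition state, O6-C5 is further along than C9-C7. Set side by side, the share of its change in bond order that C9-C7 has made at the chair transition state, 30%, and that at the boat transition state, 27%, are about the same. The transition state is central in both paths.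

Does the C9-C7 distance at the transition state go along with the barrier in this pair?

In this pair the lower barrier in electronic energy above the reactant at its lowest located minimum at ωB97M-V/def2-TZVP//B3LYP-D3(BJ)/def2-SVP in the gas phase goes with the shorter C9-C7 distance at the transition state.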